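`C/[N+:4]([CH2-:6])=[CH:2]\[C:1](C)=O.c1cncc([C:5]#[CH:3])c1`

Two bonds have to be made, C2-C3 and C6-C5, and no bond is drawn as breaking. Take nothing on trust: check that against the drawing, read from left to right: `C/[N+:4]([CH2-:6])=[CH:2]\[C:1](C)=O.c1cncc([C:5]#[CH:3])c1>>C[N:4]1[CH2:6][C:5](c2cccnc2)=[CH:3][C@H:2]1[C:1](C)=O`. The step drawn here, read from left to right, is a 1,3-dipolar cycloaddition of an azomethine ylide to an alkyne.

Now atom by atom. In `[CH2-:6]/[N+:4](C)=[CH:2]/[C:1](C)=O`, N4 carries a formal positive charge and a methyl group. It is bonded to C6, a methylene end with the formal negative charge, and by a double bond to C2. C2 holds one hydrogen and an acetyl group, joined through C1. In `[CH:3]#[C:5]c1cccnc1`, a triple bond joins C3 and C5: C3 holds a hydrogen and C5 the pyridine ring. Now the other side of the arrow: `C[C:1](=O)[C@@H:2]1[CH:3]=[C:5](c2cccnc2)[CH2:6][N:4]1C` holds a five-membered ring of one nitrogen and four carbons. Walk round it. N4 is bonded to C6, C6 to C5, C5 to C3, C3 to C2, and C2 back to N4. The formal charges are gone, C2-N4 has dropped to a single bond, and C3-C5 is drawn as a double bond.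

A drawing is still only a drawing, and the path needs numbers. For the energies, unless something else is named, barriers are counted from the complex of the two partners and given in electronic energy, in the gas phase, at B3LYP-D3(BJ)/def2-SVP. For the bonds, the bond orders are of Wiberg's kind, in the IAO basis and the charges are IAO charges.

Take the pair C2 and C3 and the pair C6 and C5. How far apart do they stand near the start of the stretch? At 3% of the stretch of the path in which the bonds change, the electronic energy at B3LYP-D3(BJ)/def2-SVP in the gas phase is 5.5 kcal/mol above the complex of the two partners, with C2-C3 at 2.72 Å (bond order 0.07), C6-C5 at 2.83 Å (0.05).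

Where on that stretch does the saddle point lie? The transition state comes at 36% of the stretch of the path in which the bonds change. How high is it? In the calculation the climb comes out as a 9.9 kcal/mol barrier in electronic energy above the complex of the two partners at B3LYP-D3(BJ)/def2-SVP in the gas phase. Beside it stands an 11.5 kcal/mol barrier in electronic energy above the complex of the two partners at ωB97M-V/def2-TZVP//B3LYP-D3(BJ)/def2-SVP in the gas phase.

And how far have the two forming bonds got there, judged by their bond orders? The two forming bonds have made 25% of their change in bond order at the transition state, on average: by that measure (under 40% early, over 60% late) it is early; where it lies on the way, in per cent of the stretch, is another measure.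

A sceptic asks next about C2-C3 and C6-C5 along the whole path. Does one wait for the other? Along the path C2-C3 and C6-C5 change together. At what point of the stretch has each reached the middle of its change? C2-C3 is half changed at 52% of the stretch of the path in which the bonds change, and C6-C5 is half changed at 55% of that stretch. The path runs in one stage.

What do the bonds at C2 and at C5 look like at the other edge of the stretch? At 97% of the stretch of the path in which the bonds change, the electronic energy at B3LYP-D3(BJ)/def2-SVP in the gas phase is 39.0 kcal/mol below the complex of the two partners, with C2-C3 at 1.61 Å (bond order 0.94), C6-C5 at 1.56 Å (0.95). The point at 97% of that stretch is not the path's end: its energy stands 21.7 kcal/mol above the minimum at the product end of the path. The calculation gives a reaction energy that comes to -60.7 kcal/mol in electronic energy between the minima at the two ends of the path at B3LYP-D3(BJ)/def2-SVP in the gas phase.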